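A: Start from the drawn reactant, `C/[CH:2]=[N+:6](\[O-:9])[CH2:3]C`. C2 carries a methyl group and one hydrogen and is drawn with a double bond to N6. N6 bears the formal positive charge, O9 the negative one. C3 is the methylene carbon of an ethyl group, and it hangs on N6.

B: And the product, `C[CH:2]([N:6]=[O:9])[CH2:3]C`?

A: There C3 sits on C2. The C2-C3 bond forms and the C3-N6 bond breaks, so the ethyl group shifts from nitrogen to the neighbouring carbon. In the drawings C2-N6 drops to a single bond and N6-O9 rises to a double bond, and both formal charges are gone.

B: What do the reacting atoms look like at the saddle point?

A: C2, C3 and N6 form a three-membered ring there. O9 stands outside that ring, and so does the changing bond N6-O9.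

B: Then to the energy. How high is the barrier, and how does the number depend on the level that is named with it? Fix the convention before any value.

A: Here it is: barriers are counted from the minimum at the reactant end of the path; unless something else is named they are given in electronic energy, in the gas phase, at B3LYP-D3(BJ)/def2-SVP. That is also the level at which the saddle point and both minima were optimised; every other level is a single point on those geometries.

B: Begin with the geometry's own level.

A: The shift of the ethyl group has a barrier of 58.7 kcal/mol in electronic energy above the minimum at the reactant end of the path at B3LYP-D3(BJ)/def2-SVP in the gas phase. The product minimum comes with a reaction energy of 9.1 kcal/mol in electronic energy between the minima at the two ends of the path at B3LYP-D3(BJ)/def2-SVP in the gas phase.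

B: What does the dispersion term do?

A: With the term left out, the calculation finds a barrier of 59.5 kcal/mol in electronic energy above the minimum at the reactant end of the path at B3LYP/def2-SVP//B3LYP-D3(BJ)/def2-SVP in the gas phase. At B3LYP-D3(BJ)/def2-SVP, in electronic energy, the D3(BJ) dispersion term moves the barrier, counted from the minimum at the reactant end of the path, by 0.8 kcal/mol, which counts as about the same.

B: Next the two levels with the triple-zeta basis set.

A: One of them yields a barrier of 60.3 kcal/mol in electronic energy above the minimum at the reactant end of the path at M06-2X/def2-TZVP//B3LYP-D3(BJ)/def2-SVP in the gas phase. In electronic energy in the gas phase, the change from B3LYP-D3(BJ)/def2-SVP to M06-2X/def2-TZVP//B3LYP-D3(BJ)/def2-SVP raises the barrier, counted from the minimum at the reactant end of the path, by 1.6 kcal/mol. Its product minimum shows a reaction energy of 6.8 kcal/mol in electronic energy between the minima at the two ends of the path at M06-2X/def2-TZVP//B3LYP-D3(BJ)/def2-SVP in the gas phase.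

B: And the remaining one?

A: For the saddle point it returns a barrier of 59.1 kcal/mol in electronic energy above the minimum at the reactant end of the path at ωB97M-V/def2-TZVP//B3LYP-D3(BJ)/def2-SVP in the gas phase, and for the product a reaction energy of 4.8 kcal/mol in electronic energy between the minima at the two ends of the path at ωB97M-V/def2-TZVP//B3LYP-D3(BJ)/def2-SVP in the gas phase. In electronic energy in the gas phase, the change from B3LYP-D3(BJ)/def2-SVP to ωB97M-V/def2-TZVP//B3LYP-D3(BJ)/def2-SVP moves the barrier, counted from the minimum at the reactant end of the path, by 0.4 kcal/mol, which counts as about the same.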